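`C#C[C@@H:7](C)[O:6][CH:1]=O`

The ring in which the bonds change has four atoms at the saddle point of this step, and they are C1, H7, C7 and O6: `C#C[C@@H:7](C)[O:6][CH:1]=O>>C#C[C:7](C)=[O:6].O=[CH2:1]`. In this step, as in every member of its class, a carbon-hydrogen bond forms, a carbon-hydrogen bond breaks, a carbon-oxygen bond breaks and a carbon-oxygen single bond becomes a double bond; the members are steps that start from one molecule, all from two public data sets and recomputed here. In the steps of one class the same bonds change and the same ones share an atom; the members have at most 9 non-hydrogen atoms.

What is the starting molecule? It is a formate ester, and O6 links its formyl carbon C1 to C7. C1 bears its own hydrogen and a doubly bonded oxygen. C7 is a stereocentre and bears H7, a methyl group, an ethynyl group and O6.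

Which bonds change, and between which atoms? C7-H7 breaks and C1-H7 forms, which passes H7 from C7 to C1. O6-C1 breaks, and C7-O6 rises to a double bond.

What is new in the products? One molecule has become two. The ketone `C#C[C:7](C)=[O:6]` has O6 as its carbonyl oxygen on C7, which keeps the methyl and ethynyl groups. Formaldehyde `[CH2:1]=O` has C1 bearing the former H7 alongside its own hydrogen and its doubly bonded oxygen.

In this class one molecule passes through the saddle point; level, geometries and harmonic frequencies: B3LYP-D3(BJ)/def2-SVP, gas phase; both barriers count from the minimum at the reactant end of the path. No vibration is ever at rest; what all of them keep at absolute zero is the zero-point energy, and its change enters the barrier. The electronic barrier of this step, 72.7 kcal/mol, becomes 67.9 kcal/mol with zero-point energy: the correction amounts to -4.8 kcal/mol. In the 63 steps counted for this class the median correction is -4.3 kcal/mol, four in five from -5.5 kcal/mol to -3.4 kcal/mol; this step's correction lies inside that range. Taking 4.3 kcal/mol off the electronic barrier of each of these steps gave the one with zero-point energy to within 1.2 kcal/mol in at least four cases in five: the margin to keep. What the median correction gives here, 68.4 kcal/mol, misses the computed 67.9 kcal/mol by 0.5 kcal/mol: inside the margin.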